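`[Pd+:1]([c:3]1c(C(N)=O)nn(c1)[C@H]1[C@H](O)[C@@H]([C@H](O1)CO)O)(<-[OH:6][B-:5]1(OCCO1)[c:2]1ccc(cc1)F)<-[P:4](C1CCCCC1)(C1CCCCC1)C1CCCCC1`

The para-fluorophenyl group sits on boron through C2, and the pyrazole ring sits on Pd1 through C3. Here is the step: `[Pd+:1]([c:3]1c(C(N)=O)nn(c1)[C@H]1[C@H](O)[C@@H]([C@H](O1)CO)O)(<-[OH:6][B-:5]1(OCCO1)[c:2]1ccc(cc1)F)<-[P:4](C1CCCCC1)(C1CCCCC1)C1CCCCC1>>[Pd:1]([c:3]1c(nn(c1)[C@@H]1O[C@H](CO)[C@H]([C@H]1O)O)C(=O)N)(<-[P:4](C1CCCCC1)(C1CCCCC1)C1CCCCC1)([c:2]1ccc(cc1)F)<-[OH:6][B:5]1OCCO1`. As drawn, the step is a transmetalation from a bound boronate. On Pd1 I count C3 of the pyrazole, whose neighbouring ring carbon carries a carboxamide and whose ring nitrogen carries a furanose sugar, plus O6, the hydroxyl oxygen of the boronate. Pd1 carries tricyclohexylphosphine through P4. At the start C2 is bound to B5 and already reaches the fourth site on Pd1. B5 holds C2, O6 and the two oxygens of a glycol ring, and the ring of Pd1, O6, B5 and C2 is the one to watch. The origin of energies and structures is a neural network potential named OrbMol v2.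

The forecaster noted that C2 already sat on Pd1 and took the step for a late slide of the ipso carbon, with no long approach needed. The ring of Pd1, O6, B5 and C2 was in place, and a cationic, electron-poor palladium facing an anionic tetrahedral boron pushed the aryl group across. The electron-rich phosphine opposite C2 was thought to weaken that site somewhat, while the fluorine only mildly reduced the nucleophilicity of the aryl group. The forecaster put the main cost in distorting the ring and breaking a weak, already stretched C2-B5 bond, and looked for a modest barrier. At the saddle point Pd1 and C2 were pictured near their final separation, with C2-B5 stretched well past its usual length as B5 flattened toward trigonal geometry. The product was read as a neutral diaryl palladium complex holding the neutral boron ester only weakly through O6, opposite C3. Losing the charge separation and gaining a strong palladium to aryl bond made the step look clearly downhill.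

The potential approximates ωB97M-V in def2-TZVPD. Now the numbers. Barriers count from the starting minimum, as gas-phase electronic energy. This step has a barrier of 11.0 kcal/mol. One initial conformer lies behind the barrier. On the barrier the forecaster said 10.0 kcal/mol, which is 1.0 kcal/mol too low. Counted from the start, the final form is 1.1 kcal/mol lower, which leaves a return barrier of 12.1 kcal/mol. The forecast of -15.0 kcal/mol for the end minus the start came out 13.9 kcal/mol too low.

On to the geometry. The bond Pd1-C2 is completed, and C2-B5 is lost. Around Pd1, C2 faces P4 and O6 faces C3 at the saddle point. In the form it leaves Pd1-C2 is 2.40 Å, at the transition state 2.15 Å, in the form it reaches 2.03 Å. The guess for the forming bond at the transition state, 2.22 Å, proved 0.07 Å too long. In the form it leaves C2-B5 is 1.64 Å, at the transition state 2.00 Å. For the breaking bond at the transition state the guess was 1.85 Å, 0.15 Å too short.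

Then the rest of the ring. In the form it leaves the angle C2-Pd1-O6 is 67°, at the saddle point 78°, in the form it reaches 83°. B5-O6 moves from 1.55 Å through 1.45 Å at the saddle point to 1.38 Å. In the form it leaves Pd1-O6 is 2.12 Å, at the transition state 2.16 Å. Last, the two other bonds on the metal. Pd1-P4 reads 2.35 Å in the transition state, against 2.28 Å in the form it leaves and 2.43 Å in the form it reaches. Pd1-C3 is 1.97 Å in the transition structure, against 1.97 Å in the form it leaves and 1.98 Å in the form it reaches. This is one step of the cycle, from a complex taken as already formed.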